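Let us begin with what the forecaster could see, and what it could not: it had the structures and the bonds that change in front of it, along with the level and the medium, and it had no number of the calculation at all. We are going to stand where it stood for a while, so let us put the same drawing on the board: `C[N+:1](=[CH2:4])[N-:7]C(=O)C(F)(F)F.Fc1cccc([C:8]#[CH:6])c1>>C[N:1]1[CH2:4][C:8](c2cccc(F)c2)=[CH:6][N:7]1C(=O)C(F)(F)F`.

As drawn, from left to right, this step is a 1,3-dipolar cycloaddition of an azomethine imine to an alkyne.

Partner A is `[CH2:4]=[N+:1](C)[N-:7]C(=O)C(F)(F)F`, which bears N1, C4 and N7, and partner B is `[CH:6]#[C:8]c1cccc(F)c1`, which bears C6 and C8.

Let us read the drawing slowly. N1 carries a methyl group and is bound to C4 and to N7. N1 bears the positive formal charge and N7 the negative one. N7 also carries the trifluoroacetyl group, and C4 is a methylene end. In the other molecule, C8 carries the fluorophenyl ring, and C6 is the terminal alkyne carbon with its hydrogen. Two bonds form, C4-C8 and N7-C6. C4-N1 is drawn double on the left and single on the right. C8-C6 is drawn triple on the left and double on the right. The product is drawn with a five-membered ring.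

That is all anyone can read off the board, so now we follow the forecaster's thinking. The forecaster reasoned that the trifluoroacetyl group would pull electron density from N7 and lower the frontier orbitals of partner A. It expected the empty orbital of partner A and the filled orbital of partner B to make the main interaction. The forecaster thought the fluorophenyl ring would activate partner B only modestly. The forecaster assumed that the linear alkyne would have to bend and that this would add to the cost. It concluded that the mismatch and the bending would both show in the barrier. On the bonds, the forecaster reasoned that the carbon-carbon bond would form ahead of the nitrogen-carbon bond. It thought the acyl group would deactivate N7 and leave C4 as the most nucleophilic end of partner A, but that ranking is mistaken: in an azomethine imine the nucleophilic end is the terminal nitrogen, here N7. The forecaster judged C8 to be the more electrophilic alkyne carbon, probably wrongly, since in an arylacetylene that is usually the terminal carbon, here C6. It expected C4-C8 to be the shorter contact at the transition state and N7-C6 the longer one. The forecaster concluded that the head start of the carbon-carbon bond would make the transition state central.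

Now we leave the reasoning and turn to the calculation, one question at a time. We start with the orbital energies. Partner A has the HOMO of partner A at -7.0 eV at B3LYP-D3(BJ)/def2-SVP and the LUMO of partner A at -2.2 eV at B3LYP-D3(BJ)/def2-SVP. Partner B has the HOMO of partner B at -6.7 eV at B3LYP-D3(BJ)/def2-SVP and the LUMO of partner B at -1.3 eV at B3LYP-D3(BJ)/def2-SVP. Across the pair, the gap from the HOMO of partner A to the LUMO of partner B at B3LYP-D3(BJ)/def2-SVP, 5.6 eV, is larger than the gap from the HOMO of partner B to the LUMO of partner A at B3LYP-D3(BJ)/def2-SVP, 4.5 eV.

Next comes the height of the climb, and we need to fix our convention for it: unless something else is named, barriers are counted from the complex of the two partners and given in electronic energy, in the gas phase, at ωB97M-V/def2-TZVP//B3LYP-D3(BJ)/def2-SVP. For this step the calculation gives an 18.4 kcal/mol barrier above the complex of the two partners, in electronic energy at ωB97M-V/def2-TZVP//B3LYP-D3(BJ)/def2-SVP in the gas phase. The blind forecast of 15.0 kcal/mol for the barrier in electronic energy above the complex of the two partners at ωB97M-V/def2-TZVP//B3LYP-D3(BJ)/def2-SVP in the gas phase proved 3.4 kcal/mol too low. For the step as a whole, we have a reaction energy of -51.5 kcal/mol between the minima at the two ends of the path, in electronic energy at ωB97M-V/def2-TZVP//B3LYP-D3(BJ)/def2-SVP in the gas phase.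

Let us draw the geometry now. At the carbon end of the ring closure, the path finishes with C4-C8 measuring 1.52 Å at the product end of the path, and the saddle point has C4-C8 measuring 2.17 Å at the transition state. The forecast of 2.15 Å for C4-C8 proved 0.02 Å too short, which counts as a hit. At the nitrogen end, the product has N7-C6 measuring 1.40 Å at the product end of the path, while the optimised saddle point shows N7-C6 measuring 2.26 Å at the transition state. The forecast of 2.50 Å for N7-C6 proved 0.24 Å too long.

Now a word on the measures for the electrons: the charges are IAO charges and the bond orders are of Wiberg's kind, in the IAO basis, at B3LYP-D3(BJ)/def2-SVP. The two old bonds come first on the board, with C4-N1 with a bond order of 1.40 at the transition state and C8-C6 with a bond order of 2.46. Of the two new contacts, the bond order of C4-C8 at the transition state, 0.34, is larger than that of N7-C6, 0.27.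

For the charges we go atom by atom. On partner A we write down C4 with a charge of -0.17 e at the reactant end of the path, then C4 with a charge of -0.14 e at the transition state. Beside it goes N7 with a charge of -0.38 e at the reactant end of the path, then N7 with a charge of -0.30 e at the transition state. On partner B we have C8 with a charge of -0.04 e at the reactant end of the path, then C8 with a charge of -0.07 e at the transition state. The terminal carbon has C6 with a charge of -0.21 e at the reactant end of the path, then C6 with a charge of -0.17 e at the transition state. Counted over each whole partner, partner A has given up 0.03 e of charge at the transition state, and partner B has taken up 0.03 e of charge at the transition state.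

How far has each new bond come? C4-C8 has covered 34% of the way to its product bond order at the transition state, and N7-C6 has covered 24% of the way to its product bond order. The two forming bonds have made 29% of their change in bond order on average. The blind forecast that the transition state would be central does not hold: this is an early transition state.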